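A: Take the groups on the reacting atoms in `C[C:1](=[CH2:6])[CH-:3][N+:4]#[C:7]c1cccc(Cl)c1>>C[C:1]1=[CH:3][N:4]=[C:7](c2cccc(Cl)c2)[CH2:6]1`. C7 carries a phenyl ring with a chlorine at the meta position, and a triple bond joins it to N4. N4 bears the formal positive charge. Next to it stands C3, with one hydrogen and the formal negative charge. C3 is joined to C1, which holds a methyl group. C1 is double-bonded to C6, a methylene end.

B: So the two ends of the chain are C7 and C6. Now the bonds, please.

A: C7-C6 is the one bond that forms. C3-C1 rises to a double bond, and C1-C6 drops to a single bond. Drawn triple in the reactant, C7-N4 stands double in the product.

B: The product as drawn holds a five-membered ring. Its atoms are C1, C3, N4, C7 and C6. Both formal charges are gone from the drawing. C3 keeps its one hydrogen and C6 keeps its two, so no hydrogen moves. The methyl group stays on C1, and the chlorine-bearing phenyl ring stays on C7.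

A: As drawn, from left to right, this step is a 1,5-electrocyclisation of a C-vinyl nitrile ylide.

B: Fix the terms, and then we walk along the path.

A: Throughout, the level here is B3LYP-D3(BJ)/def2-SVP in the gas phase and the kind of energy electronic energy, save where another is named; a barrier is measured from the minimum at the reactant end of the path. For the bonds, the bond orders are of Wiberg's kind, in the IAO basis.

B: How far apart are C7 and C6 near the start of the stretch in which the bonds change?

A: Once 4% of the stretch of the path in which the bonds change lies behind, the electronic energy at B3LYP-D3(BJ)/def2-SVP in the gas phase has come to 8.5 kcal/mol above the minimum at the reactant end of the path; C7-C6 measures 2.75 Å (bond order 0.14).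

B: Where does the transition state lie?

A: The transition state is reached at 31% of the stretch of the path in which the bonds change.

B: How high does it stand?

A: The calculation gives an 11.1 kcal/mol barrier at B3LYP-D3(BJ)/def2-SVP in the gas phase, in electronic energy, above the minimum at the reactant end of the path. Beside it stands a 9.4 kcal/mol barrier at ωB97M-V/def2-TZVP//B3LYP-D3(BJ)/def2-SVP in the gas phase, in electronic energy, above the minimum at the reactant end of the path.

B: How far has the bond change come at that transition state?

A: Judged by how far the bond change has come at the transition state, 24% (under 40% early, over 60% late), the transition state is early; the per cent of the stretch says where it lies on the way, which is another measure. The path has a single stage.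

B: Where on the path is C7-C6 changed by half?

A: C7-C6 is half changed at 50% of the stretch of the path in which the bonds change.

B: And what does C7-C6 measure just beyond that mark?

A: Once 51% of the stretch of the path in which the bonds change lies behind, the electronic energy at B3LYP-D3(BJ)/def2-SVP in the gas phase has come to 7.1 kcal/mol above the minimum at the reactant end of the path; C7-C6 measures 2.21 Å (bond order 0.56). The point at 51% of that stretch is not the path's end: its energy stands 51.8 kcal/mol above the minimum at the product end of the path. The reaction has a -44.7 kcal/mol reaction energy at B3LYP-D3(BJ)/def2-SVP in the gas phase, in electronic energy, between the minima at the two ends of the path. This step's reaction energy is better taken from ωB97M-V/def2-TZVP, which on the same geometries gives -51.8 kcal/mol.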